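The path starts at its reactant end, where no bond has started to change: `C[Si:8](C)(C)[N:2](c1cccc(F)c1)[CH:7]=[O:5]>>C[Si:8](C)(C)[O:5]/[CH:7]=[N:2]/c1cccc(F)c1`. As drawn, from left to right, this step is a 1,3-shift of a silyl group from nitrogen to oxygen. The reactant, `C[Si:8](C)(C)[N:2](c1cccc(F)c1)[CH:7]=[O:5]`, is a formamide whose nitrogen carries no hydrogen. N2 holds three groups: a trimethylsilyl group through Si8, a formyl group through C7, and a meta-fluorophenyl group through a carbon of the benzene ring. Si8 has four neighbours, namely three methyl groups and N2. C7 has three, namely N2, O5 and one hydrogen, and O5 is joined to C7 alone, by a bond drawn double. The fluorine stands on the aromatic ring, with one ring carbon between its own carbon and the carbon bonded to N2.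

The silicon-bearing atom and the oxygen are thus related through C7: N2 and O5 are both bonded to C7, and Si8 starts on N2. Four atoms take part in the bond changes: Si8, N2, C7 and O5. Across the step, the Si8-N2 bond breaks and the new Si8-O5 bond forms. The two bonds of the central unit change with them: N2-C7 rises to a double bond, and C7-O5 drops to a single bond. One bond therefore forms, one breaks, and two change their order.

The product, `C[Si:8](C)(C)[O:5]/[CH:7]=[N:2]/c1cccc(F)c1`, holds the same atoms in a new connection. O5 now stands between Si8 and C7, and N2 has two neighbours, C7 and the aromatic ring. The drawn double bond between C7 and N2 carries the silyloxy group on C7 and the aryl group on N2 trans to each other. The groups around the reacting atoms travel unchanged: the three methyl groups remain on Si8, the hydrogen on C7, and the meta-fluorophenyl group on N2. Neither structure bears a formal charge, and the two are isomers. What the structures leave open is where on the path between these two ends the saddle point stands, with Si8 between N2 and O5.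

Energies are electronic, at B3LYP-D3(BJ)/def2-SVP in the gas phase, counted from the minimum at the reactant end of the path; how far a bond has come means the share made of its change in Wiberg bond order between the path's two ends. 19.9 kcal/mol is the barrier, +2.0 kcal/mol the reaction energy. The saddle point has Si8-O5 at 2.06 Å (bond order 0.36) and Si8-N2 at 2.08 Å (bond order 0.44). There the two forming and breaking bonds have come 47% of their way on the mean; in its class, 46 steps computed alike, the median is 51% and eight of ten lie between 48% and 55%: this step lies at the lower edge of that span, within a point of its end. Up to a reaction energy of +9.2 kcal/mol, their median, these steps make up the less uphill half, with saddle points at a median of 49%; the other half at 53%: in this class the bonds have come less far at the saddle points of the less uphill steps; this step is of the less uphill half. Its class beside two others computed alike, in the order of their median reaction energies; each gives that median and the median of how far the bonds have come at the saddle points: an epoxidation of an alkene by a peracid (the Prilezhaev reaction), 120 steps: -52.6 kcal/mol, 28%; a retro-Diels-Alder loss of an alkene from a bicyclooctadiene to an arene, 43 steps: -10.3 kcal/mol, 50%; this step's class, 46 steps: +9.2 kcal/mol, 51%. A next step of this step's class has 4 points to allow for around the class's median: eight of ten or more of its steps keep within that; less far the less uphill that next step is.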